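`O[C:1](O)=[O:6].N/[CH:4]=[CH:5]\O`

C1-C5 and O6-C4 are the bonds to be made, and C5-C4 and C1-O6 are the double bonds that each drop to a single bond, in `O[C:1](O)=[O:6].N/[CH:4]=[CH:5]\O>>N[CH:4]1[O:6][C:1](O)(O)[CH:5]1O`. What changes in this step is this: a carbon-carbon bond forms, a carbon-oxygen bond forms, a carbon-carbon double bond becomes a single bond and a carbon-oxygen double bond becomes a single bond; the class of this step holds steps that start from two molecules, taken from a public data set and computed anew, that share one pattern of such changes with it. In the steps of one class the same bonds change and the same ones share an atom; the members have at most 10 non-hydrogen atoms.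

What are the two partners? One is carbonic acid. Its central carbon C1 carries two hydroxyl groups and the double bond to O6, and O6 bears nothing else. The other is a two-carbon alkene with its double bond between C4 and C5. C4 bears an amino group and one hydrogen, C5 bears a hydroxyl group and one hydrogen, and the amino and hydroxyl groups are drawn cis across the double bond.

Which atom meets which? The acid carbon C1 joins the hydroxyl-bearing C5, and the oxygen O6 joins the amino-bearing C4.

What is new in the product? It is an oxetane, a four-membered ring of C1, C5, C4 and O6. O6 is now the ring oxygen between C1 and C4, and C1 is a ring carbon holding two hydroxyl groups. C4 holds the amino group and one hydrogen, and C5 the hydroxyl group and one hydrogen.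

Both barriers are electronic energies in the gas phase, counted from the separated molecules, on geometries from B3LYP-D3(BJ)/def2-SVP.

This step's barrier reads 37.4 kcal/mol at B3LYP/def2-SVP and 32.6 kcal/mol at B3LYP-D3(BJ)/def2-SVP, a move by -4.8 kcal/mol. Its class, 193 steps computed alike, has a median of -5.7 kcal/mol for that change, with eight of ten from -7.1 kcal/mol to -4.8 kcal/mol: this step lies at the upper edge of that span. For a next step of this class computed alike, add the class's median to its barrier at B3LYP/def2-SVP and allow 1.4 kcal/mol either way for the barrier at B3LYP-D3(BJ)/def2-SVP: eight of ten or more of the counted steps lay inside. If nothing is added, this step's barrier at B3LYP/def2-SVP is 4.8 kcal/mol off the one at B3LYP-D3(BJ)/def2-SVP; adding the median gives 31.7 kcal/mol and leaves 0.9 kcal/mol: within the allowance. This step is itself among the 193 steps counted.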